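Which bonds change in the step `[CH3:8][OH:7].C/[N:6]=[CH:5]/CCC#N>>[CH2:8]=[O:7].C[NH:6][CH2:5]CCC#N`, and how high is its barrier? The step drawn here, read from left to right, is an uncatalysed transfer of two hydrogens from an alcohol to an imine. In the alcohol, methanol `[CH3:8][OH:7]`, C8 bears three hydrogens, among them H8, and the hydroxyl group O7-H7. In the imine `C/[N:6]=[CH:5]/CCC#N`, N6 carries a methyl group and is joined by a double bond to C5, which bears one hydrogen and a two-carbon chain ending in the cyano group. On the methanol side, two bonds break, H8-C8 and O7-H7, and C8-O7 rises to a double bond, giving formaldehyde `[CH2:8]=[O:7]`. On the imine side, two bonds form, H8-C5 and H7-N6, and C5-N6 drops to a single bond. In the secondary amine `C[NH:6][CH2:5]CCC#N`, C5 now bears the former H8 and N6 bears the former H7 beside its methyl group. Both barriers are electronic energies in the gas phase, counted from the separated molecules, on geometries from B3LYP-D3(BJ)/def2-SVP. At B3LYP/def2-SVP this step's barrier is 26.4 kcal/mol, at B3LYP-D3(BJ)/def2-SVP 20.8 kcal/mol: a move by -5.6 kcal/mol. Eight of ten of the 92 steps of its class computed alike show a move between -7.8 kcal/mol and -5.1 kcal/mol, with a median of -6.3 kcal/mol: this step lies inside that span. What carries over to a next step computed alike is the barrier at B3LYP/def2-SVP plus the class's median, with an allowance of 1.5 kcal/mol, as an estimate of the barrier at B3LYP-D3(BJ)/def2-SVP: in the class itself that held for eight of ten or more of the steps. Left as it stands, this step's 26.4 kcal/mol at B3LYP/def2-SVP lies 5.6 kcal/mol from its barrier at B3LYP-D3(BJ)/def2-SVP; the sum with the median, 20.1 kcal/mol, is 0.7 kcal/mol off, within the allowance. The 92 steps counted include this step. B3LYP-D3(BJ)/def2-SVP puts this step's barrier too low: on the same geometries ωB97M-V/def2-TZVP gives 30.8 kcal/mol.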